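On seeing the structures, the forecaster thought of two neighbouring groups that should swap places across one carbon-carbon bond. The drawn reaction is `C[O:7][C@H:5]1N[CH2:8][C@:4]1(C)O>>C[O:7][C@@:4](C)(O)[C@H:5]1N[CH2:8]1`. What can be read off it with no computer at hand? In the reactant `C[O:7][C@H:5]1N[CH2:8][C@:4]1(C)O` the atoms C4, C5 and C8 sit with the nitrogen in a ring of four atoms, the methoxy oxygen O7 is bonded to C5, and C4 carries a methyl and a hydroxyl group. In the product `C[O:7][C@@:4](C)(O)[C@@H:5]1[CH2:8]N1` the nitrogen ring has three atoms, and C4 stands outside it with O7 attached. Four bonds change: C5-C8 forms, C4-O7 forms, C4-C8 breaks and C5-O7 breaks. The four reacting atoms make up a ring of four atoms at the transition state.

What would somebody guess from that alone? The forecaster reasoned that the two migrating groups would have to squeeze past each other in a tightly constrained arrangement. It reasoned that the migrating carbon has no lone pair with which to bridge, and that only the oxygen could bridge comfortably. The barrier was therefore expected to be large. The forecaster argued that the substituents on C4 and the nitrogen on C5 would support positive character on these carbons, which should soften the cost and leave a great deal of it standing. The forecaster judged that the two sides should differ little in energy. A transition state in the middle was therefore expected. The oxygen was pictured as a bridge, and its two stretched bonds to C4 and C5 should then have much the same length.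

What has to be known to test this? To begin with, the geometry. At the saddle point the calculation gives lengths of 1.86 Å for C5-C8 and 2.36 Å for C4-O7 and 2.41 Å for C4-C8 and 1.97 Å for C5-O7 at the transition state. A length alone does not say how much bonding is there, and a measure has to be agreed on: bond orders are Wiberg bond orders in the IAO basis and charges are IAO charges, at B3LYP-D3(BJ)/def2-SVP on the data set's geometries. For the two bonds that form, the bond order of C4-O7 at the transition state, 0.13, is smaller than that of C5-C8, 0.41. For the two that break, the bond order of C5-O7 at the transition state, 0.30, is larger than that of C4-C8, 0.23. How far has each come between the reactant and the product? On the forming pair: C5-C8 has made 42% of its change in bond order at the transition state, and C4-O7 has made 11% of its change in bond order. On the breaking pair: C4-C8 has made 77% of its change in bond order, and C5-O7 has made 70% of its change in bond order. Where does that place the oxygen, which is bound to one carbon in the reactant and to the other in the product? The calculation finds that C5-O7 is further along than C4-O7 at the transition state. How is the charge spread over the four atoms? The calculation puts a charge of -0.63 e on O7 at the transition state and a charge of 0.34 e on C4, beside a charge of 0.10 e on C5 and a charge of -0.26 e on C8. Over all four bonds, the four forming and breaking bonds have made 50% of their change in bond order on average, and the calculation gives a synchronicity of 0.68 at the transition state.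

Now the energies, and before any of them the question of what they are and whose. Here energies are given in electronic energy at B3LYP-D3/TZVP in the gas phase, unless something else is named, and a barrier is counted from the reactant as the data set optimised it on its own. The RGD1 data set reports no path followed from this saddle point at a DFT level; it assigned the saddle point to this reaction with a trained classifier; the energies, at B3LYP-D3/TZVP, are the set's own, and the bond orders and charges are ours, at B3LYP-D3(BJ)/def2-SVP on the set's geometries. How high is the climb? The calculation gives a 78.2 kcal/mol barrier in electronic energy at B3LYP-D3/TZVP in the gas phase (above the reactant as the data set optimised it on its own). How do the two sides compare? The calculation gives a reaction energy in electronic energy at B3LYP-D3/TZVP in the gas phase (between the molecules of the two sides, each as the data set optimised it on its own) that comes to -1.9 kcal/mol. For the way back it gives a reverse barrier of 80.1 kcal/mol in electronic energy at B3LYP-D3/TZVP in the gas phase (above the product as the data set optimised it on its own).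

That leaves the verdicts, item by item. On the barrier: the blind forecast of 56.0 kcal/mol for the barrier in electronic energy at B3LYP-D3/TZVP in the gas phase (above the reactant as the data set optimised it on its own) was 22.2 kcal/mol too low. On the position of the saddle point: the blind forecast that the transition state would be central holds: the saddle point is central. On the bond from the oxygen to the carbon that it leaves: the blind forecast of 1.96 Å for C5-O7 at the transition state was 0.01 Å too short, which counts as a hit. On the bond from the oxygen to the carbon that receives it: the forecast of 1.98 Å for C4-O7 was 0.38 Å too short.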